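`CC(C)(C)/[CH:11]=[CH:4]/[CH:6]=[CH:9]\[CH:2]=[CH:7]/[CH:10]=[CH2:1]`

What has to be known first is what stands on the reacting atoms. In the drawn chain, C11 carries a tert-butyl group and C1 is a bare methylene end: `CC(C)(C)/[CH:11]=[CH:4]/[CH:6]=[CH:9]\[CH:2]=[CH:7]/[CH:10]=[CH2:1]>>CC(C)(C)[C@H:11]1[CH2:1]\[CH:10]=[CH:7]/[CH:2]=[CH:9]\[CH:6]=[CH:4]/1`. C1-C11 forms, and C11 keeps its tert-butyl group as it becomes a ring carbon. C1-C10, C7-C2, C9-C6 and C4-C11 drop to single bonds; C10-C7, C2-C9 and C6-C4 rise to double bonds. The ring drawn in the product has eight carbons.

The step drawn here, read from left to right, is an 8 pi electrocyclic ring closure of an octatetraene. The barrier is counted from the lowest conformer of the tetraene; the reactant end of the computed path is a coiled form of the chain that lies above that conformer, so the small height over that end is not the barrier of the reaction.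

How high must the chain climb, and how many answers does that question have? One saddle point can carry several numbers. Which kind of energy is meant, and counted from where? What follows is electronic energy at ωB97M-V/def2-TZVP on geometries from B3LYP-D3(BJ)/def2-SVP in the gas phase, with each barrier counted from the reactant at its lowest located minimum, wherever nothing else is named.

In bare electronic energy, the tetraene faces a barrier of 16.6 kcal/mol in electronic energy above the reactant at its lowest located minimum at ωB97M-V/def2-TZVP//B3LYP-D3(BJ)/def2-SVP in the gas phase. What happens once the molecule vibrates? With zero-point energy in the count, the calculation has a barrier of 17.3 kcal/mol in electronic energy with zero-point energy above the reactant at its lowest located minimum at ωB97M-V/def2-TZVP//B3LYP-D3(BJ)/def2-SVP in the gas phase. Does that correction change the picture? At B3LYP-D3(BJ)/def2-SVP in the gas phase, electronic energy with zero-point energy in place of electronic energy moves the barrier, counted from the reactant at its lowest located minimum, by 0.7 kcal/mol: the two values count as about the same.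

What does the count look like in enthalpy? The enthalpy of activation is the heat content of the saddle point minus that of the starting minimum, with vibrational, rotational and translational energy included at the temperature of the calculation. The tetraene has a barrier of 16.2 kcal/mol in enthalpy above the reactant at its lowest located minimum at ωB97M-V/def2-TZVP//B3LYP-D3(BJ)/def2-SVP in the gas phase. At B3LYP-D3(BJ)/def2-SVP in the gas phase, enthalpy in place of electronic energy moves the barrier, counted from the reactant at its lowest located minimum, by 0.4 kcal/mol: the two values count as about the same.

Free energy comes next, and the saddle point stands at a barrier of 19.6 kcal/mol in free energy (harmonic, 1 atm) above the reactant at its lowest located minimum at ωB97M-V/def2-TZVP//B3LYP-D3(BJ)/def2-SVP in the gas phase. At B3LYP-D3(BJ)/def2-SVP in the gas phase, free energy (harmonic, 1 atm) in place of electronic energy raises the barrier, counted from the reactant at its lowest located minimum, by 3.0 kcal/mol. How much hangs on the low modes? Treated after Grimme, they give a barrier of 18.8 kcal/mol in free energy (low modes after Grimme, 1 atm) above the reactant at its lowest located minimum at ωB97M-V/def2-TZVP//B3LYP-D3(BJ)/def2-SVP in the gas phase. Is the standard state still an open question? The harmonic count on the molar scale comes to a barrier of 19.6 kcal/mol in free energy (harmonic, 1 M) above the reactant at its lowest located minimum at ωB97M-V/def2-TZVP//B3LYP-D3(BJ)/def2-SVP in the gas phase. The count with low modes after Grimme on that scale comes to a barrier of 18.8 kcal/mol in free energy (low modes after Grimme, 1 M) above the reactant at its lowest located minimum at ωB97M-V/def2-TZVP//B3LYP-D3(BJ)/def2-SVP in the gas phase.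

One question remains: from where is the count taken? Each number so far starts from the zero named at the outset. The reactant end of the path is a starting point of its own, and from that minimum the calculation has a barrier of 6.5 kcal/mol in electronic energy above the minimum at the reactant end of the path at ωB97M-V/def2-TZVP//B3LYP-D3(BJ)/def2-SVP in the gas phase.

Where does the step lead? The step has a reaction energy that comes to -21.2 kcal/mol in electronic energy between the minima at the two ends of the path at ωB97M-V/def2-TZVP//B3LYP-D3(BJ)/def2-SVP in the gas phase. It has a reaction energy that comes to -16.9 kcal/mol in electronic energy between the minima at the two ends of the path at B3LYP-D3(BJ)/def2-SVP in the gas phase.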